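`COC(=O)C[C:7]([C-:8](C#N)[N+:1](C(C)C)=[CH2:4])=[O:9]`

Let us start with what stands on the board. N1 carries an isopropyl group and a formal positive charge, and a double bond joins it to C4, a methylene end. On the other side of N1 sits C8, which holds a formal negative charge and carries the cyano group. Next to C8 comes C7, the carbonyl carbon, with O9 as its oxygen. C7 also bears a methylene group, and that methylene leads on to the methyl ester group. This gives us a chain of five atoms, C4, N1, C8, C7 and O9, with a methylene at one end and an oxygen at the other.

Here is the step as we draw it: `COC(=O)C[C:7]([C-:8](C#N)[N+:1](C(C)C)=[CH2:4])=[O:9]>>COC(=O)C[C:7]1=[C:8](C#N)[N:1](C(C)C)[CH2:4][O:9]1`

The step drawn here, read from left to right, is a ring closure of an acyl azomethine ylide to a 4-oxazoline.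

Reading the two sides against each other, we see C4-O9 as the new bond, and it joins the two ends of that chain. The drawn product therefore holds a five-membered ring. In the same drawing, N1-C4 drops to a single bond, C7-O9 drops to a single bond, and C8-C7 rises to a double bond. The isopropyl group stays on N1 and the cyano group stays on C8. The formal charges on N1 and C8 are gone from the right-hand side.

We fix our terms now. For the energies, unless something else is named, an energy here is an electronic energy at B3LYP-D3(BJ)/def2-SVP in the gas phase and a barrier is counted from the minimum at the reactant end of the path. For the bonds, bond orders are Wiberg bond orders in the IAO basis. Along the path the bonds change in one stage.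

How high is the climb to close C4-O9? The calculation gives a barrier of 6.4 kcal/mol at B3LYP-D3(BJ)/def2-SVP in the gas phase, in electronic energy, above the minimum at the reactant end of the path. Beside it stands a barrier of 5.3 kcal/mol at ωB97M-V/def2-TZVP//B3LYP-D3(BJ)/def2-SVP in the gas phase, in electronic energy, above the minimum at the reactant end of the path.

Where on the path does the transition state lie? The transition state is reached at 51% of the stretch of the path in which the bonds change. C4 and O9 are the atoms to watch there: once 51% of the stretch of the path in which the bonds change lies behind, the electronic energy at B3LYP-D3(BJ)/def2-SVP in the gas phase has come to 6.4 kcal/mol above the minimum at the reactant end of the path; C4-O9 measures 1.99 Å (bond order 0.40).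

How far has C4-O9 come on its way at the transition state? Early or late is judged here by the bond order: the forming bond has come 38% of its way at the transition state (early under 40%, late over 60%), which makes it early; the place on the way, in per cent of the stretch, is a second measure.

And where in the stretch does C4-O9 reach the middle of its change? C4-O9 has made half of its change by 61% of the stretch of the path in which the bonds change.

We keep our eyes on C4 and O9 and move on along the stretch: once 99% of the stretch of the path in which the bonds change lies behind, the electronic energy at B3LYP-D3(BJ)/def2-SVP in the gas phase has come to 1.7 kcal/mol below the minimum at the reactant end of the path; C4-O9 measures 1.51 Å (bond order 0.83). For the step as a whole, the calculation arrives at a reaction energy of -3.4 kcal/mol at B3LYP-D3(BJ)/def2-SVP in the gas phase, in electronic energy, between the minima at the two ends of the path.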